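I start with the drawing: `CC(=O)/[CH:7]=[S+:9]/[O-:3].C[C:5]#[C:6]Br>>CC(=O)[C@@H:7]1[S:9][O:3][C:5](C)=[C:6]1Br`. C7 carries one hydrogen and a carbonyl group with a methyl on it, and a double bond joins it to S9. S9 carries O3, with a formal positive charge on S9 and a formal negative charge on O3. In the other molecule a triple bond joins C5 and C6. C5 carries a methyl group and C6 carries a bromine.

The step drawn here, read from left to right, is a 1,3-dipolar cycloaddition of a sulfine (a thiocarbonyl oxide) to an alkyne. This sulfine has two forms, and this step starts from the one with the larger group on carbon across from the oxygen; its barrier and reaction energy count from that form alone. Partner A is `CC(=O)/[CH:7]=[S+:9]/[O-:3]`, which bears O3, C7 and S9, and partner B is `C[C:5]#[C:6]Br`, which bears C5 and C6.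

Now the bonds. C7 must bond to C6, and O3 must bond to C5. Two bonds form. The product holds a five-membered ring. C7-S9 drops to a single bond. C6-C5 is triple on the left of the arrow and double on the right.

That leaves me with open questions. How long are the two new contacts at the saddle point? How far has each come? Which partner hands over electrons? What does the climb cost, and where does the step end?

I take the contacts in turn. The saddle point has C7-C6 at 2.22 Å and O3-C5 at 2.22 Å at the transition state. Lengths give me no progress on their own, so I turn to bond orders. The bond orders are of Wiberg's kind, in the IAO basis and the charges are IAO charges, at B3LYP-D3(BJ)/def2-SVP. The forming bonds stand at a C7-C6 bond order of 0.33 at the transition state and an O3-C5 bond order of 0.26. C7-C6 has covered 32% of the way to its product bond order, and O3-C5 has covered 24% of the way to its product bond order. I note a synchronicity of 0.86 at the transition state.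

Now the bonds already present in the reactants. I find a C7-S9 bond order of 1.32 at the transition state, a C6-C5 bond order of 2.39 and an S9-O3 bond order of 1.18.

Where on the path does that put me? The transition state is early, and the path runs in one stage.

Which partner hands over electrons? Partner B has given up 0.06 e of charge at the transition state, and partner A has taken up 0.06 e of charge at the transition state. I check C5, the carbon that bonds to O3. I read C5 with a charge of -0.02 e at the reactant end of the path, then C5 with a charge of 0.06 e at the transition state.

Now the height of the climb. Energies are given in electronic energy at ωB97M-V/def2-TZVP//B3LYP-D3(BJ)/def2-SVP in the gas phase and a barrier is counted from the separated molecules, unless something else is named. The calculation gives a barrier of 21.2 kcal/mol above the separated molecules, in electronic energy at ωB97M-V/def2-TZVP//B3LYP-D3(BJ)/def2-SVP in the gas phase.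

How much does that height depend on the functional? Keeping the structures of the saddle point and of the minima on both sides as B3LYP-D3(BJ)/def2-SVP gave them, the barrier in electronic energy above the separated molecules in the gas phase is 11.4 kcal/mol at B3LYP-D3(BJ)/def2-SVP, 21.9 kcal/mol at M06-2X/def2-TZVP, 17.3 kcal/mol at PBE0-D3(BJ)/def2-TZVP, 24.2 kcal/mol at ωB97X-D/def2-TZVP and 21.2 kcal/mol at ωB97M-V/def2-TZVP.

What does it cost to bend each partner into shape? The electronic distortion energy of partner A at B3LYP-D3(BJ)/def2-SVP in the gas phase, 11.7 kcal/mol, is smaller than that of partner B, 13.1 kcal/mol. I split the climb into its parts. The 11.7 kcal/mol of electronic energy to distort partner A, the 13.1 kcal/mol of electronic energy to distort partner B and the electronic interaction energy of -13.4 kcal/mol between them add up to the barrier of 11.4 kcal/mol in electronic energy above the separated molecules at B3LYP-D3(BJ)/def2-SVP in the gas phase.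

Where does the step end? With the ring closed, I arrive at a reaction energy of -59.5 kcal/mol between the separate, relaxed molecules of the two sides, in electronic energy at ωB97M-V/def2-TZVP//B3LYP-D3(BJ)/def2-SVP in the gas phase.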